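Start with a ring of four atoms, the one that the reacting atoms form at the saddle point of this step, and read the reaction with that ring in mind: `[H]/N=[C:6](/C)[NH2:4].C/[N:9]=[CH:7]/O>>[H]/N=[C:6](/C)[N:9](C)[C@H:7](O)[NH2:4]`. Two carbon-nitrogen bonds form, a carbon-nitrogen bond breaks and a carbon-nitrogen double bond becomes a single bond: this step and the other members of its class, steps that start from two molecules, taken from a public data set and computed anew, share this pattern of bonds. Of a structure only the changing bonds, and which of them have an atom in common, decide on membership; 10 non-hydrogen atoms is the largest member's size.

Which atoms make up that ring? They are C6 and N4 of the amidine, and C7 and N9 of its partner. In the amidine, C6 bears a methyl group and an imino group, and N4 is the nitrogen of its amino group. In the partner, C7 bears a hydrogen and a hydroxyl group and is doubly bonded to N9, and N9 carries a methyl group. What happens at these four atoms? The C6-N4 bond breaks, and N4 forms a new bond to C7. N9 forms a new bond to C6, and C7-N9 drops to a single bond. What is new in the product? You now have a single molecule, in which C7 is a stereocentre as drawn, bearing a hydrogen, the hydroxyl group, the amino group of N4 and N9. N9 bears its methyl group, C6 and C7, and C6 bears the methyl group, the imino group and N9.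

B3LYP-D3(BJ)/def2-SVP, gas phase, for energies, geometries and harmonic frequencies alike; in this class two molecules meet at the saddle point, and both barriers count from the separated molecules. To the electronic barrier is added the change in zero-point energy, the energy that a molecule's vibrations keep even at absolute zero. This step's barrier is 49.6 kcal/mol in electronic energy and 50.6 kcal/mol with zero-point energy: a correction of +1.0 kcal/mol. Over 102 counted steps of the class: a median correction of +1.2 kcal/mol, +0.1 kcal/mol to +1.9 kcal/mol for four in five; this step's correction lies inside that range. A margin of 1.1 kcal/mol around the electronic barrier plus 1.2 kcal/mol took in at least four in five of these steps: keep it for a further step. Checked on this step itself: 50.8 kcal/mol from the rule, 50.6 kcal/mol from the calculation, a distance of 0.2 kcal/mol, inside the margin.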